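Start where nothing has happened yet, and take only what the drawings show. One molecule is `c1ccc([CH:5]=[N+:8]=[N-:3])cc1`: a phenyl ring on carbon C5, then the positively charged nitrogen N8, then the negatively charged end nitrogen N3. The other is `CS[CH:7]=[CH2:9]`: a methylthio group on alkene carbon C7, with C9 as the methylene end. The product is `CS[C@@H:7]1[N:3]=[N:8][C@H:5](c2ccccc2)[CH2:9]1`.

What has to change to get there? C5-C9 forms. N3-C7 forms. The C5-N8 bond, drawn double in the reactant, drops to a single bond. The alkene bond C9-C7 likewise drops to a single bond. The reacting atoms C5, N8, N3, C7 and C9 close a ring of five, so the phenyl-bearing carbon ends up next to the methylene and the sulfur-bearing carbon ends up next to nitrogen.

That is all the drawings settle. What stays open? How high is the climb? Where on the path does its top lie? Do the bond changes come in one go or in separate stages? And how far apart are the atoms of the two new bonds at chosen places along the way?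

None of this can be discussed until the conventions are fixed. For the energies, the level is B3LYP-D3(BJ)/def2-SVP in the gas phase and the energies are given in electronic energy, unless something else is named; a barrier is counted from the complex of the two partners. For the rest, charges are IAO charges and bond orders are Wiberg bond orders in the IAO basis.

Now walk the path from the reactant end. The thing to look at is the pair of gaps that must close, carbon to carbon and nitrogen to carbon, and what the energy stands at. The calculation gives a point on the way up: 23% into the stretch of the path in which the bonds change, the electronic energy at B3LYP-D3(BJ)/def2-SVP in the gas phase stands at 15.5 kcal/mol above the complex of the two partners; C5-C9 is 2.36 Å long (bond order 0.19), N3-C7 is 2.44 Å long (0.15).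

Where is the top? According to the calculation, the transition state comes at 38% of the stretch of the path in which the bonds change. A sceptic asks how that place is to be judged, and the calculation's own reading is that judged by how far the bond changes have come, the transition state is early.

Next, look at the same two gaps on the other side of the top. There, 50% into the stretch of the path in which the bonds change, the electronic energy at B3LYP-D3(BJ)/def2-SVP in the gas phase stands at 15.9 kcal/mol above the complex of the two partners; C5-C9 is 2.04 Å long (bond order 0.57), N3-C7 is 2.19 Å long (0.44).

When does each new bond reach the middle of its change? The calculation finds that C5-C9 is half changed at 45% of the stretch of the path in which the bonds change, and that N3-C7 is half changed at 53% of that stretch.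

Is there any pause between the changes, any resting place along the way? On this the calculation finds that along the path the bonds change in one stage.

The height of the climb remains. The path itself shows an 18.0 kcal/mol barrier in electronic energy above the complex of the two partners at B3LYP-D3(BJ)/def2-SVP in the gas phase. One method alone is thin ground for a number, and a second energy on the same geometries is at hand: it gives a 19.9 kcal/mol barrier in electronic energy above the complex of the two partners at ωB97M-V/def2-TZVP//B3LYP-D3(BJ)/def2-SVP in the gas phase.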